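`COC(=O)C[N:3]=[N+:4]=[N-:1].COC(=O)C[C:6]#[CH:7]`

What does exchanging the (methoxycarbonyl)methyl group on C6 for a 2-furyl group do to the barrier and to the transition state of this azide-alkyne cycloaddition?

The first member is drawn as `COC(=O)C[N:3]=[N+:4]=[N-:1].COC(=O)C[C:6]#[CH:7]>>COC(=O)C[n:3]1[n:4][n:1][cH:7][c:6]1CC(=O)OC`. Its alkyne `[CH:7]#[C:6]CC(=O)OC` carries a methylene on C6, and that methylene bears an ester group. The second member keeps the azide `COC(=O)C[N:3]=[N+:4]=[N-:1]` and takes the alkyne `[CH:7]#[C:6]c1ccco1`, where a furan ring is joined directly to C6. C7 carries a hydrogen in both alkynes. On the azide, N3 bears a methylene with its own ester group, and N1 is the terminal nitrogen. Two bonds form, N3-C6 and N1-C7, and the drawn product holds a ring of five atoms. The group that changes sits on an atom that gains a bond.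

The forecaster reasoned that the methylene of the first member would offer no conjugation with the triple bond. It reasoned that the furan ring would conjugate with the triple bond and narrow the frontier orbital gap with the azide in both directions. The forecaster judged that this activation would outweigh a small loss of conjugation. The forecaster expected the 2-furyl member to have the lower barrier and guessed the size of the gap too.

The setting, unless another is named: electronic energy, ωB97M-V/def2-TZVP//B3LYP-D3(BJ)/def2-SVP, the gas phase, with a barrier measured from the separated molecules. The blind forecast that the 2-furyl member would have the lower barrier does not hold: the barrier in electronic energy above the separated molecules at ωB97M-V/def2-TZVP//B3LYP-D3(BJ)/def2-SVP in the gas phase for the 2-furyl member, 17.0 kcal/mol, is higher than that for the (methoxycarbonyl)methyl member, 15.6 kcal/mol. On the size of the gap, the blind forecast of 2.0 kcal/mol for the gap by which the 2-furyl member would lie below the other, both barriers taken in electronic energy above the separated molecules at ωB97M-V/def2-TZVP//B3LYP-D3(BJ)/def2-SVP in the gas phase, came out 3.4 kcal/mol too large. Read from one member to the other, the barrier in electronic energy above the separated molecules at ωB97M-V/def2-TZVP//B3LYP-D3(BJ)/def2-SVP in the gas phase of the 2-furyl member lies 1.4 kcal/mol above that of the (methoxycarbonyl)methyl member.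

Now the transition states. The changed group stands on C6. The bonds to ask about are N3-C6 and its partner N1-C7. The calculation finds that N1-C7 at the transition state of the (methoxycarbonyl)methyl member, 2.12 Å, is shorter than N3-C6, 2.23 Å. N1-C7 at the transition state of the 2-furyl member, 2.09 Å, is shorter than N3-C6, 2.26 Å. The bond orders are of Wiberg's kind, in the IAO basis, at B3LYP-D3(BJ)/def2-SVP. At the transition state of the (methoxycarbonyl)methyl member, N1-C7 and N3-C6 are about equally far along, and at the transition state of the 2-furyl member, N1-C7 and N3-C6 are about equally far along. The two members are about the same in the N3-C6 distance, the N1-C7 distance, the mean share of their change in bond order that the two forming bonds have made and the synchronicity, all at the transition state. The transition state is early in both members.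

Where does the step end? The reaction energy in electronic energy between the separate, relaxed molecules of the two sides at ωB97M-V/def2-TZVP//B3LYP-D3(BJ)/def2-SVP in the gas phase for the 2-furyl member, -76.1 kcal/mol, is higher than that for the (methoxycarbonyl)methyl member, -78.9 kcal/mol. Beside this stands a second pair of barriers: the barrier in electronic energy above the separated molecules at B3LYP-D3(BJ)/def2-SVP in the gas phase for the (methoxycarbonyl)methyl member, 7.7 kcal/mol, is lower than that for the 2-furyl member, 10.5 kcal/mol.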